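Let us start with what the drawing tells us. The diene `[CH2:8]=[CH:6][C:1](=[CH2:4])CC` carries an ethyl group on C1, the inner carbon, while C4 and C8 are plain methylene ends. The dienophile `O=C/[CH:3]=[CH:2]/Cl` has a chlorine on C2 and an aldehyde group on C3, trans to each other across the double bond. In the product `CCC1=CC[C@@H](Cl)[C@H](C=O)C1` we see a six-membered carbocycle with chlorine and aldehyde on neighbouring carbons.

Now the bonds. C8-C2 forms and C4-C3 forms. C6-C1 rises to a double bond. C8-C6 drops to a single bond, C1-C4 drops to a single bond, and C2-C3 drops to a single bond. At the saddle point the reacting atoms form a ring of six atoms, the diene is s-cis, and the approach is exo.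

We need a convention for energies: what follows is electronic energy at B3LYP-D3(BJ)/def2-SVP in the gas phase wherever nothing else is named, with each barrier counted from the separated molecules. How high is the saddle point? For the climb we get a barrier of 10.2 kcal/mol in electronic energy above the separated molecules at B3LYP-D3(BJ)/def2-SVP in the gas phase. For the whole step we have a reaction energy in electronic energy between the separate, relaxed molecules of the two sides at B3LYP-D3(BJ)/def2-SVP in the gas phase that comes to -47.5 kcal/mol.

How far does that barrier differ once we put other levels on the same optimised structures? We take the names on the board one after another. The single points yield a barrier of 9.8 kcal/mol in electronic energy above the separated molecules at B3LYP-D3(BJ)/6-31G(d)//B3LYP-D3(BJ)/def2-SVP in the gas phase. As for the shift, set against B3LYP-D3(BJ)/def2-SVP, B3LYP-D3(BJ)/6-31G(d)//B3LYP-D3(BJ)/def2-SVP moves the barrier, counted from the separated molecules, by 0.3 kcal/mol, which counts as about the same, both in electronic energy in the gas phase. Next on the board comes a barrier of 20.8 kcal/mol in electronic energy above the separated molecules at B3LYP/6-31G(d)//B3LYP-D3(BJ)/def2-SVP in the gas phase. Here, set against B3LYP-D3(BJ)/def2-SVP, B3LYP/6-31G(d)//B3LYP-D3(BJ)/def2-SVP raises the barrier, counted from the separated molecules, by 10.7 kcal/mol, both in electronic energy in the gas phase.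

What do the next two names on the board say? We write down a barrier of 13.5 kcal/mol in electronic energy above the separated molecules at M06-2X/6-31G(d)//B3LYP-D3(BJ)/def2-SVP in the gas phase. In this case, set against B3LYP-D3(BJ)/def2-SVP, M06-2X/6-31G(d)//B3LYP-D3(BJ)/def2-SVP raises the barrier, counted from the separated molecules, by 3.4 kcal/mol, both in electronic energy in the gas phase. Then we find a barrier of 15.1 kcal/mol in electronic energy above the separated molecules at M06-2X/6-311+G(d,p)//B3LYP-D3(BJ)/def2-SVP in the gas phase. For this level, set against B3LYP-D3(BJ)/def2-SVP, M06-2X/6-311+G(d,p)//B3LYP-D3(BJ)/def2-SVP raises the barrier, counted from the separated molecules, by 4.9 kcal/mol, both in electronic energy in the gas phase.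

One name is left on the board, and for it the computed value is a barrier of 8.8 kcal/mol in electronic energy above the separated molecules at PBE0-D3(BJ)/def2-SVP//B3LYP-D3(BJ)/def2-SVP in the gas phase. Set against B3LYP-D3(BJ)/def2-SVP, PBE0-D3(BJ)/def2-SVP//B3LYP-D3(BJ)/def2-SVP lowers the barrier, counted from the separated molecules, by 1.4 kcal/mol, both in electronic energy in the gas phase.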